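`Fc1c(F)c(F)c([C:1]#[CH:5])c(F)c1F.C[B:8](C)[Cl:9]`

The bonds at stake are C1-B8, C5-Cl9 and B8-Cl9 in the step `Fc1c(F)c(F)c([C:1]#[CH:5])c(F)c1F.C[B:8](C)[Cl:9]>>C[B:8](C)/[C:1](c1c(F)c(F)c(F)c(F)c1F)=[CH:5]\[Cl:9]`. C1-B8 and C5-Cl9 form, B8-Cl9 breaks, and the triple bond C1-C5 is drawn as a double bond in the product. The step drawn here, read from left to right, is a haloboration of an alkyne, boron and the halogen adding to one side over four centres. Partner A is `[CH:5]#[C:1]c1c(F)c(F)c(F)c(F)c1F`, which bears C1 and C5, and partner B is `C[B:8](C)[Cl:9]`, which bears B8 and Cl9. In partner A, C1 carries the ring with five fluorine atoms and C5 carries hydrogen; in partner B, boron carries two methyl groups besides chlorine. In the product, C1 bears boron and the ring, and C5 bears chlorine and hydrogen. Chlorine therefore has to pass from boron to C5, and boron has to attach to C1. The ring, its fluorine atoms and the two methyl groups keep their bonds as drawn.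

What shape does the path take, and where on it does the saddle point lie? The path has a single stage, and the saddle point is central. How long are the three bonds at that point? The optimised structure has C1-B8 at 1.77 Å and C5-Cl9 at 2.36 Å and B8-Cl9 at 2.02 Å at the transition state. For what comes next, bond orders are Wiberg bond orders in the IAO basis and charges are IAO charges, at B3LYP-D3(BJ)/def2-SVP. Which of the two new bonds has come further? At the transition state, C1-B8 is further along than C5-Cl9, and the bond order of C1-B8 at the transition state, 0.54, is larger than that of C5-Cl9, 0.31. In terms of progress, C1-B8 stands at 57% of its change in bond order at the transition state, and C5-Cl9 stands at 30% of its change in bond order. For the bond that breaks, B8-Cl9 stands at 41% of its change in bond order. Does the departure of chlorine from boron connect with its arrival at carbon? In the calculation, along the path B8-Cl9 and C5-Cl9 change together. The three forming and breaking bonds have made 43% of their change in bond order on average at the transition state, with a synchronicity of 0.83 at the transition state.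

Which partner gives up electrons on the way to the saddle point? Partner A has given up 0.18 e of charge at the transition state, and partner B has taken up 0.18 e of charge at the transition state. Looking at C5, the atom that receives chlorine, the calculation has a charge of -0.16 e on C5 at the reactant end of the path and a charge of 0.01 e on C5 at the transition state.

What remains is the height of the step and the place where it ends. Unless the sentence names something else, read every energy as free energy (low modes after Grimme, 1 atm) at ωB97M-V/def2-TZVP on geometries from B3LYP-D3(BJ)/def2-SVP in the gas phase and every barrier as measured from the complex of the two partners. The climb comes out as a 29.0 kcal/mol barrier in free energy (low modes after Grimme, 1 atm) above the complex of the two partners at ωB97M-V/def2-TZVP//B3LYP-D3(BJ)/def2-SVP in the gas phase. The step closes with a reaction energy that comes to -5.2 kcal/mol in free energy (low modes after Grimme, 1 atm) between the minima at the two ends of the path at ωB97M-V/def2-TZVP//B3LYP-D3(BJ)/def2-SVP in the gas phase.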